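Question: how high is the barrier of the step `Brc1ccc([C:9](/[CH:4]=[CH:1]\[CH3:7])=[O:2])cc1>>Brc1ccc(/[C:9](=[CH:4]/[CH:1]=[CH2:7])[OH:2])cc1`, and which number does "the barrier" stand for?

C9 carries the carbonyl oxygen O2 and a bromophenyl ring. Its neighbour C4 is double-bonded to C1, and C1 bears the methyl carbon C7 with its hydrogen H7. H7-C7 breaks and H7-O2 forms. C7-C1 rises to a double bond, C1-C4 drops to a single bond, C4-C9 rises to a double bond, and C9-O2 drops to a single bond. The step drawn here, read from left to right, is a [1,5] sigmatropic shift of hydrogen from a methyl group, cis to the carbonyl group, to the oxygen of an enone or enal, giving a dienol.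

From the structures one would expect a real cost, since the hydrogen would have to be shared between two atoms that start far apart and the skeleton would have to give up part of its conjugation. The forecaster thought that the carbonyl oxygen should be a good acceptor and that the hydrogen beside the alkene should be somewhat activated. It expected a barrier under that of a pure hydrocarbon shift. The forecaster reasoned that the enol should lie above its ketone. It thought that conjugation with the vinyl group and the bromophenyl ring should help, but that the loss of the carbonyl bond should weigh heavier. It expected the step to cost energy on balance.

For the energies, what follows is electronic energy at ωB97M-V/def2-TZVP on geometries from B3LYP-D3(BJ)/def2-SVP in the gas phase, with each barrier counted from the reactant at its lowest located minimum, wherever nothing else is named. The step has a 30.4 kcal/mol barrier in electronic energy above the reactant at its lowest located minimum at ωB97M-V/def2-TZVP//B3LYP-D3(BJ)/def2-SVP in the gas phase. The blind forecast of 32.0 kcal/mol for the barrier in electronic energy above the reactant at its lowest located minimum at ωB97M-V/def2-TZVP//B3LYP-D3(BJ)/def2-SVP in the gas phase turned out 1.6 kcal/mol too high, which counts as a hit.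

Next in the series comes a 27.7 kcal/mol barrier in electronic energy with zero-point energy above the reactant at its lowest located minimum at ωB97M-V/def2-TZVP//B3LYP-D3(BJ)/def2-SVP in the gas phase. The series continues with a 27.0 kcal/mol barrier in enthalpy above the reactant at its lowest located minimum at ωB97M-V/def2-TZVP//B3LYP-D3(BJ)/def2-SVP in the gas phase. After that stands a 29.1 kcal/mol barrier in free energy (harmonic, 1 atm) above the reactant at its lowest located minimum at ωB97M-V/def2-TZVP//B3LYP-D3(BJ)/def2-SVP in the gas phase. The treatment of low modes after Grimme gives each vibration an entropy between that of a harmonic oscillator and that of a free rotor, closer to the rotor the softer the vibration, while zero-point energy and enthalpy stay harmonic. That treatment gives a 28.6 kcal/mol barrier in free energy (low modes after Grimme, 1 atm) above the reactant at its lowest located minimum at ωB97M-V/def2-TZVP//B3LYP-D3(BJ)/def2-SVP in the gas phase. The other standard state gives a 29.1 kcal/mol barrier in free energy (harmonic, 1 M) above the reactant at its lowest located minimum at ωB97M-V/def2-TZVP//B3LYP-D3(BJ)/def2-SVP in the gas phase. With both changes together in place, the step has a 28.6 kcal/mol barrier in free energy (low modes after Grimme, 1 M) above the reactant at its lowest located minimum at ωB97M-V/def2-TZVP//B3LYP-D3(BJ)/def2-SVP in the gas phase.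

The level of theory is the next question: on the geometries optimised at B3LYP-D3(BJ)/def2-SVP, the saddle point's and those of the minima on both sides, the barrier in electronic energy above the reactant at its lowest located minimum in the gas phase comes to 27.4 kcal/mol at B3LYP-D3(BJ)/def2-SVP, 31.6 kcal/mol at B3LYP/6-31G(d), 25.8 kcal/mol at PBE0-D3(BJ)/def2-SVP and 30.4 kcal/mol at ωB97M-V/def2-TZVP. With B3LYP-D3(BJ)/def2-SVP as the reference, B3LYP/6-31G(d)//B3LYP-D3(BJ)/def2-SVP gives a barrier, counted from the reactant at its lowest located minimum, that is 4.2 kcal/mol higher, in electronic energy in the gas phase. On the other side, with B3LYP-D3(BJ)/def2-SVP as the reference, PBE0-D3(BJ)/def2-SVP//B3LYP-D3(BJ)/def2-SVP gives a barrier, counted from the reactant at its lowest located minimum, that is 1.6 kcal/mol lower, in electronic energy in the gas phase.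

Solvent models come last. At B3LYP-D3(BJ)/def2-SVP, in electronic energy, a conductor-like polarizable continuum model of acetonitrile in place of the gas phase raises the barrier, counted from the reactant at its lowest located minimum, by 1.1 kcal/mol. Next, at B3LYP-D3(BJ)/def2-SVP, in electronic energy, the SMD (solvation model based on density) continuum model of acetonitrile in place of the gas phase moves the barrier, counted from the reactant at its lowest located minimum, by 1.0 kcal/mol: the two values count as about the same. For the remaining medium, at B3LYP-D3(BJ)/def2-SVP, in electronic energy, a conductor-like polarizable continuum model of toluene in place of the gas phase moves the barrier, counted from the reactant at its lowest located minimum, by 0.6 kcal/mol: the two values count as about the same. Finally, at B3LYP-D3(BJ)/def2-SVP, in electronic energy, the SMD (solvation model based on density) continuum model of toluene in place of the gas phase moves the barrier, counted from the reactant at its lowest located minimum, by 0.6 kcal/mol: the two values count as about the same.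

The step leads to a reaction energy that comes to 9.8 kcal/mol in electronic energy between the minima at the two ends of the path at ωB97M-V/def2-TZVP//B3LYP-D3(BJ)/def2-SVP in the gas phase. The separate species give a reaction energy that comes to 9.8 kcal/mol in electronic energy between the reactant and the product, each at its lowest located minimum at ωB97M-V/def2-TZVP//B3LYP-D3(BJ)/def2-SVP in the gas phase. The geometry level gives a reaction energy that comes to 9.9 kcal/mol in electronic energy between the minima at the two ends of the path at B3LYP-D3(BJ)/def2-SVP in the gas phase. The blind forecast of 10.0 kcal/mol for the reaction energy in electronic energy between the reactant and the product, each at its lowest located minimum at ωB97M-V/def2-TZVP//B3LYP-D3(BJ)/def2-SVP in the gas phase turned out 0.2 kcal/mol too high, which counts as a hit.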